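Question: for the rearrangement of `N[c:4]1[cH:1]o[c:6](=O)[nH:2]1` to `[H]/N=C(\N)[C@@H]1OC1=O`, estimate from the structures how high the barrier is and what the transition state looks like, then check each estimate against the calculation.

On seeing the structures, the forecaster thought of a ring contraction in which the carbonyl carbon C6 would shift from nitrogen to carbon. The drawn structures show what has to happen. In the reactant, C6 belongs to a five-membered ring, bonded to the ring oxygen and to N2. In the product, N2-C6 is broken and C6-C1 is a new bond, so C6, C1 and the oxygen make a three-membered ring that carries the carbonyl group. N2 remains on C4 as an imine nitrogen, and C4 keeps its amino group. The labelled reaction is `N[c:4]1[cH:1]o[c:6](=O)[nH:2]1>>[H]/[N:2]=[C:4](\N)[C@@H:1]1O[C:6]1=O`.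

The forecaster reasoned that the reactant would give up cyclic delocalisation and an amide-like bond. It reasoned that the small carbonyl-bearing ring of the product should be costly, and that the new conjugation around C4 would not make up for this. From so unfavourable a balance the forecaster inferred that the transition state should resemble the product and be late. The forecaster pictured C6 bridging N2 and C1 on its way across. Since the shift runs between close ring atoms, it expected that neither distance could be very long, and that the forming bond would be slightly longer than the breaking one. For the barrier, the forecaster argued that cutting the amide-type bond, building the small ring and giving up the delocalisation should together be very expensive.

Now the calculation, beginning with geometry. The reacting atoms form a ring of four atoms at the saddle point. The optimised saddle point has C6-C1 at 1.70 Å at the transition state, against C6-C1 at 1.46 Å at the product end of the path. The blind forecast of 1.98 Å for C6-C1 at the transition state is 0.28 Å longer than the calculated value. The bond that is given up starts with N2-C6 at 1.39 Å at the reactant end of the path, and the saddle point shows N2-C6 at 1.81 Å at the transition state. For this distance, the forecast of 1.88 Å for N2-C6 is 0.07 Å longer than the calculated value and counts as a hit. The guess that the forming bond would be slightly longer than the breaking one does not hold: at the saddle point it is the shorter of the two.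

How far have the two bonds come? A word on definitions: the bond orders are of Wiberg's kind, in the IAO basis and the charges are IAO charges, at B3LYP-D3(BJ)/def2-SVP. The analysis finds C6-C1 with a bond order of 0.52 at the transition state and N2-C6 with a bond order of 0.50. The two forming and breaking bonds have made 56% of their change in bond order on average, and along the path N2-C6 and C6-C1 change together. On the position of the saddle point along the path, the blind forecast that the transition state would be late does not hold: this is a central transition state.

What remains is the height. The convention is this: unless something else is named, an energy here is an electronic energy at M06-2X/def2-TZVP on geometries from B3LYP-D3(BJ)/def2-SVP in the gas phase, and a barrier is counted from the minimum at the reactant end of the path. The product end lies at a reaction energy of 35.5 kcal/mol in electronic energy between the minima at the two ends of the path at M06-2X/def2-TZVP//B3LYP-D3(BJ)/def2-SVP in the gas phase. The climb to the saddle point is a barrier in electronic energy above the minimum at the reactant end of the path at M06-2X/def2-TZVP//B3LYP-D3(BJ)/def2-SVP in the gas phase that comes to 69.6 kcal/mol. Set against this value, the blind forecast of 57.0 kcal/mol for the barrier in electronic energy above the minimum at the reactant end of the path at M06-2X/def2-TZVP//B3LYP-D3(BJ)/def2-SVP in the gas phase lies 12.6 kcal/mol under the calculated value.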